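The two reactants are `C[OH:8]` and `C[N:9]=[O:4]`. In the first, O8 carries a methyl group and the hydrogen H8. In the second, N9 carries a methyl group and is doubly bonded to O4. The product `C[N:9]([OH:4])[O:8]C` has N9 bonded to three groups: its methyl group, the hydroxyl oxygen O4 and the methoxy oxygen O8. Setting the drawings side by side, O8-N9 forms, H8-O4 forms, O8-H8 breaks, and N9-O4 drops to a single bond. The reacting atoms N9, O4, H8 and O8 make up a ring of four atoms at the transition state.

What would one expect from the drawings alone? The forecaster reasoned that a four-membered ring forces the proton to move at a sharply bent angle. It reasoned that no second alcohol molecule stands by to relay the proton, so the barrier should be high. The forecaster thought of the unassisted addition of an alcohol to a carbonyl group as the yardstick. It reasoned that the lone pair on the nitroso nitrogen should repel the incoming oxygen lone pairs. The nitroso oxygen was thought to be only weakly basic, so the forecaster expected a barrier somewhat above the carbonyl case. For the geometry, the forecaster pictured the proton sitting slightly closer to the acceptor oxygen. The new bond to nitrogen was expected to be fairly short for a forming bond. The forecaster judged from these expected stretches that the proton transfer would be further along than the bond to nitrogen.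

The saddle point and the energies are the RGD1 data set's: electronic energies at B3LYP-D3/TZVP in the gas phase, each side as the set optimised it, each molecule on its own. The set assigned the saddle point to this reaction with a trained classifier and reports no path followed from it at a DFT level. Bond orders (Wiberg, IAO basis) and IAO charges are ours, at B3LYP-D3(BJ)/def2-SVP on the set's geometries.

How long are the changing bonds at the saddle point? The optimised structure has O8-N9 at 1.79 Å at the transition state. On this heavy-atom distance, the forecast of 1.75 Å for O8-N9 is 0.04 Å shorter than the calculated value and counts as a hit. For the proton between its two oxygens, H8-O4 at the transition state, 1.24 Å, and O8-H8, 1.23 Å, are about the same. The blind forecast of 1.20 Å for H8-O4 at the transition state is 0.04 Å shorter than the calculated value and counts as a hit.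

How far has each bond come? The bond orders say that O8-N9 has made 66% of its change in bond order, and H8-O4 has made 50% of its change in bond order. For the two bonds to the proton, O8-H8 and H8-O4 are about equally far along at the transition state. Concerning the two forming bonds, the blind forecast that H8-O4 would be further along than O8-N9 at the transition state has the numbers leaning against it: the bond orders put O8-N9 ahead, though the lead is not wide enough on every measure for a firm call. As to where the saddle point sits between the two sides, the transition state is central.

How high is the climb? The calculation finds a barrier of 42.2 kcal/mol above the separate reactants. As for that height, the blind forecast of 44.0 kcal/mol for the barrier lies 1.8 kcal/mol over the calculated value and counts as a hit. Comparing the two sides gives a 2.9 kcal/mol reaction energy. For the way back there is a reverse barrier above the product that comes to 39.3 kcal/mol.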